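`[Pd:5](<-[C:3]1N(c2c(C)cc(C)cc2C)C=CN1c1c(cc(cc1C)C)C)([Cl:4])[C@H:6](C(=O)OC)[CH2:1]c1cccc(c1NNC(=O)c1ccc(OC)cc1)C`

Both sides keep the same ester on C6, the same aryl ring on C1 with its methyl and its hydrazide chain, and the same mesityl rings. Those parts only watch. I write the step out: `[Pd:5](<-[C:3]1N(c2c(C)cc(C)cc2C)C=CN1c1c(cc(cc1C)C)C)([Cl:4])[C@H:6](C(=O)OC)[CH2:1]c1cccc(c1NNC(=O)c1ccc(OC)cc1)C>>[PdH:5]<-1(<-[CH:1](=[CH:6]1C(=O)OC)c1c(c(ccc1)C)NNC(c1ccc(OC)cc1)=O)([Cl:4])<-[C:3]1N(c2c(C)cc(cc2C)C)C=CN1c1c(C)cc(cc1C)C`. The change drawn is a beta-hydride elimination at palladium. I look at the metal. In the starting complex Pd5 bears a dimesityl imidazolylidene carbene and chloride. The neural network potential OrbMol v2 gave both geometries and energies. I now trace the atoms that take part. In the drawing Pd5-H1 forms while C1-H1 breaks; C1 joins Pd5 as part of the bound alkene. The drawing omits it, but at the start H1 and C1 are already held by Pd5, an agostic contact. At the start C6 stands across Pd5 from C3, at the end the former H1 from Cl4, and no rearranged form was computed.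

The forecaster worked blind: it saw the drawing, the type of step and a note on the start, and no number. The forecaster reasoned that the metal already gripped the hydrogen and C1, that no ligand had to leave, and that the barrier had only to pay for stretching an already weakened bond. It judged the Pd5-C6 bond long and weak, opposite the strongly donating carbene and with the ester making C6 a poor donor, and it thought the new hydride would sit comfortably opposite chloride without any rearrangement. It took the product alkene, bearing an ester and joined to the aryl ring, for a good acceptor that the electron-rich metal would hold well, with the mesityl rings and the ortho-substituted aryl group adding crowding that the planarising carbons partly relieved. It reasoned that breaking a carbon-hydrogen bond and a metal-alkyl bond would be only partly repaid by the metal-hydride and the alkene contact, making the step mildly uphill. It placed the saddle late, near the hydride-like structure, with Pd5-H1 almost formed and C1-H1 well stretched.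

Now the calculation. This is a single step of the cycle, from a complex treated as formed. I track the travelling hydrogen and lay the forecast beside each result. In the starting form C1-H1 is 1.20 Å, at the top of the barrier 1.66 Å. The forecast of 1.45 Å for C1-H1 in the transition structure was 0.21 Å too short. Pd5-H1 is 1.55 Å at the top of the barrier and 1.53 Å in the final form. For Pd5-H1 in the transition structure the forecast was 1.58 Å, 0.03 Å too long. Then I turn to the carbon frame. Pd5-C1 is 2.29 Å in the starting form and 2.23 Å at the top of the barrier. At the top of the barrier Pd5-C6 measures 2.13 Å; it is 2.04 Å in the starting form and 2.26 Å in the final form. C6-C1 passes from 1.49 Å through 1.41 Å at the top of the barrier to 1.36 Å. The bound alkene ends with its two groups on opposite sides of the double bond. The other ligands come last. Pd5-C3 goes from 2.08 Å in the starting form to 2.04 Å at the top of the barrier and to 1.99 Å in the final form. In the starting form Pd5-Cl4 is 2.33 Å, at the top of the barrier 2.38 Å, in the final form 2.43 Å.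

Now I want the energies. OrbMol v2 aims to copy ωB97M-V/def2-TZVPD, and a small network taught at that level on like steps corrected the electronic energies. Electronic energies hold no zero-point energy, while a hydrogen moves in this step. Energies are gas-phase electronic energy, counted from the first minimum. I read off a barrier of 5.1 kcal/mol. The barrier belongs to a single initial conformer. The guess for the barrier, 6.0 kcal/mol, was 0.9 kcal/mol too high. The end lies 1.6 kcal/mol above the start. The guess for the end minus the start, 2.5 kcal/mol, lay 0.9 kcal/mol too high.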